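I start at the reactant end, with the two partners and every bond as drawn. The reaction is `C[CH:6]=[N+:2]=[N-:9].C[C:7]#[C:4]c1ccccn1>>C[C@@H:6]1[N:2]=[N:9][C:7](C)=[C:4]1c1ccccn1`. As drawn, from left to right, this step is a 1,3-dipolar cycloaddition of a diazo compound to an alkyne. Before I read the atoms, I fix one convention: bond orders are Wiberg bond orders in the IAO basis.

Now the left side. In the diazo compound, C6 carries a methyl group and a hydrogen. C6 is joined to N2 by a double bond. N2 is joined to N9 by a double bond. N2 has the formal positive charge and N9 the formal negative charge. In the alkyne, C4 and C7 share the triple bond. C7 carries a methyl group. C4 carries the pyridine ring, through the ring carbon next to the ring nitrogen.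

Now the right side. C6-C4 is a new bond. N9-C7 is a new bond. I write those two down and commit to them. C6-N2 drops to a single bond. C4-C7 is triple on the left and double on the right. N2-N9 is drawn double on both sides. N2 and N9 carry no formal charge on the right. C6 carries four different groups there. The drawn product has a five-membered ring: C6, N2, N9, C7, C4. That settles the structures.

For the walk along the path, energies are given in electronic energy at B3LYP-D3(BJ)/def2-SVP in the gas phase, unless something else is named, and a barrier is counted from the complex of the two partners. I measure C6 against C4, then N9 against C7. 3% into the stretch of the path in which the bonds change, the electronic energy at B3LYP-D3(BJ)/def2-SVP in the gas phase stands at 11.4 kcal/mol above the complex of the two partners; C6-C4 is 2.63 Å long (bond order 0.06), N9-C7 is 2.67 Å long (0.05).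

On the way to C6-C4 and N9-C7, where does the transition state lie? The transition state lies at 32% of the stretch of the path in which the bonds change. How high is the barrier to C6-C4 and N9-C7? The calculation gives a barrier in electronic energy above the complex of the two partners at B3LYP-D3(BJ)/def2-SVP in the gas phase that comes to 16.9 kcal/mol. Beside it stands a barrier in electronic energy above the complex of the two partners at ωB97M-V/def2-TZVP//B3LYP-D3(BJ)/def2-SVP in the gas phase that comes to 17.5 kcal/mol. How far have C6-C4 and N9-C7 moved in bond order at that point? The two forming bonds have made 24% of their change in bond order at the transition state, on average: by that measure (under 40% early, over 60% late) it is early; where it lies on the way, in per cent of the stretch, is another measure.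

I look at C6-C4 and N9-C7 again, now beyond the transition state. 73% into the stretch of the path in which the bonds change, the electronic energy at B3LYP-D3(BJ)/def2-SVP in the gas phase stands at 11.4 kcal/mol below the complex of the two partners; C6-C4 is 1.73 Å long (bond order 0.85), N9-C7 is 1.91 Å long (0.73). At 73% of that stretch the path is not yet at its end: the energy there lies 38.8 kcal/mol above the minimum at the product end of the path. For the step I write down a reaction energy of -50.2 kcal/mol in electronic energy between the minima at the two ends of the path at B3LYP-D3(BJ)/def2-SVP in the gas phase.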